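Exam question: what is the barrier of the step `Fc1cccc([C:6]#[N+:8][O-:1])c1.C[C:7]#[C:4]CO>>C[c:7]1[o:1][n:8][c:6](-c2cccc(F)c2)[c:4]1CO`, and how does its number depend on the way it is quoted?

C6 carries the fluorophenyl ring and is bound to N8, which carries O1; N8 has the positive formal charge and O1 the negative one. In the other partner, C4 carries the hydroxymethyl group and C7 the methyl group, and these two carbons share the triple bond. Both alkyne carbons are therefore substituted, and neither carries a hydrogen. As drawn, C6-C4 and O1-C7 are the new bonds, and they close a ring of five atoms. The step drawn here, read from left to right, is a 1,3-dipolar cycloaddition of a nitrile oxide to an alkyne.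

The reasoning can start from these structures alone. From them one would expect this alkyne, substituted at both ends, to need a somewhat taller climb than a terminal alkyne. The forecaster assumed that neither end of the alkyne would be strongly activated. The forecaster reasoned that the fluorophenyl group would stabilise the dipole and raise the barrier. The forecaster expected the step to release energy, since two pi bonds would be traded for two sigma bonds and an aromatic ring would form.

A barrier needs a convention before it can carry a number. The answer starts from the setting, unless another is named: electronic energy, ωB97M-V/def2-TZVP//B3LYP-D3(BJ)/def2-SVP, the gas phase, with a barrier measured from the separated molecules. The calculation gives a 15.0 kcal/mol barrier above the separated molecules, in electronic energy at ωB97M-V/def2-TZVP//B3LYP-D3(BJ)/def2-SVP in the gas phase. Concerning the height of this saddle point, the blind forecast of 15.5 kcal/mol for the barrier in electronic energy above the separated molecules at ωB97M-V/def2-TZVP//B3LYP-D3(BJ)/def2-SVP in the gas phase came out 0.5 kcal/mol too high, which counts as a hit.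

The number also moves with the method applied to the same structures. Keeping the structures of the saddle point and of the minima on both sides as B3LYP-D3(BJ)/def2-SVP gave them, the barrier in electronic energy above the separated molecules in the gas phase is 11.3 kcal/mol at B3LYP-D3(BJ)/def2-SVP, 16.8 kcal/mol at B3LYP/6-31G(d), 13.7 kcal/mol at PBE0-D3(BJ)/def2-TZVP, 17.5 kcal/mol at ωB97X-D/def2-TZVP and 15.0 kcal/mol at ωB97M-V/def2-TZVP. Set against the level that produced the geometries, from B3LYP-D3(BJ)/def2-SVP to B3LYP/6-31G(d)//B3LYP-D3(BJ)/def2-SVP the barrier, counted from the separated molecules, rises by 5.5 kcal/mol; both barriers are in electronic energy in the gas phase. The next comparison is of the same kind: from B3LYP-D3(BJ)/def2-SVP to PBE0-D3(BJ)/def2-TZVP//B3LYP-D3(BJ)/def2-SVP the barrier, counted from the separated molecules, rises by 2.4 kcal/mol; both barriers are in electronic energy in the gas phase. Likewise, from B3LYP-D3(BJ)/def2-SVP to ωB97X-D/def2-TZVP//B3LYP-D3(BJ)/def2-SVP the barrier, counted from the separated molecules, rises by 6.2 kcal/mol; both barriers are in electronic energy in the gas phase.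

What remains is where the step leads. The path ends with a -79.2 kcal/mol reaction energy between the minima at the two ends of the path, in electronic energy at ωB97M-V/def2-TZVP//B3LYP-D3(BJ)/def2-SVP in the gas phase. The geometry's own level has a -74.1 kcal/mol reaction energy between the minima at the two ends of the path, in electronic energy at B3LYP-D3(BJ)/def2-SVP in the gas phase. The separated species give a -86.2 kcal/mol reaction energy between the separate, relaxed molecules of the two sides, in electronic energy at ωB97M-V/def2-TZVP//B3LYP-D3(BJ)/def2-SVP in the gas phase. On the energy of the whole reaction, the blind forecast of -62.0 kcal/mol for the reaction energy in electronic energy between the separate, relaxed molecules of the two sides at ωB97M-V/def2-TZVP//B3LYP-D3(BJ)/def2-SVP in the gas phase came out 24.2 kcal/mol too high.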